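`FC(F)(F)[C:6]([CH:7]=[CH2:2])=[CH2:9].NC(=O)[CH:8]=[CH2:4]`

Student: When someone quotes "the barrier" of this cycloaddition, which number do they mean?

Tutor: Begin with the ring of six atoms in which the bonds change: C2, C7, C6 and C9 of the diene `FC(F)(F)[C:6]([CH:7]=[CH2:2])=[CH2:9]`, and C8 and C4 of the alkene `NC(=O)[CH:8]=[CH2:4]`. C6 carries the trifluoromethyl group, and C8 carries the amide group. Two bonds form: C2-C8 closes on one side of the ring and C9-C4 closes on the other. Within the diene, C2-C7 drops to a single bond, C6-C9 drops to a single bond, and C7-C6 rises to a double bond. In the alkene, C8-C4 drops to a single bond. What comes out is the cyclohexene `NC(=O)[C@H]1CC=C(C(F)(F)F)CC1`. The saddle point located for this change is the exo one, with the diene s-cis.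

That is one saddle point. How high does it lie, and above what? An energy needs a convention, and here barriers are counted from the separated molecules; unless something else is named they are given in electronic energy, in the gas phase, at ωB97M-V/def2-TZVP//B3LYP-D3(BJ)/def2-SVP. Under that convention the climb to the saddle point is a barrier in electronic energy above the separated molecules at ωB97M-V/def2-TZVP//B3LYP-D3(BJ)/def2-SVP in the gas phase that comes to 14.7 kcal/mol.

Now the starting point of the count. Is there a second place to count from when two molecules meet? The same saddle point also shows a barrier in electronic energy above the complex of the two partners at ωB97M-V/def2-TZVP//B3LYP-D3(BJ)/def2-SVP in the gas phase that comes to 18.7 kcal/mol. How far apart do the two zeros lie at the level of the geometry itself? There, counted from the complex of the two partners the barrier in electronic energy at B3LYP-D3(BJ)/def2-SVP in the gas phase is 5.4 kcal/mol higher than counted from the separated molecules. Keep basis-set superposition in mind: with a double-zeta basis, partners that sit close use each other's basis functions, so the complex and the saddle point both come out a few kcal/mol too low relative to the separated molecules.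

Next, the level of theory. What does each one give when every geometry is kept as it is? Side by side, the barrier in electronic energy above the separated molecules in the gas phase, always with the saddle point and the minima on both sides as optimised at B3LYP-D3(BJ)/def2-SVP, comes to 8.0 kcal/mol at B3LYP-D3(BJ)/def2-SVP, 7.7 kcal/mol at B3LYP-D3(BJ)/6-31G(d), 15.1 kcal/mol at ωB97X-D/def2-TZVP and 14.7 kcal/mol at ωB97M-V/def2-TZVP. Taking the shifts against the geometry's own level one at a time, in electronic energy in the gas phase, the change from B3LYP-D3(BJ)/def2-SVP to B3LYP-D3(BJ)/6-31G(d)//B3LYP-D3(BJ)/def2-SVP moves the barrier, counted from the separated molecules, by 0.3 kcal/mol, which counts as about the same. For the other, in electronic energy in the gas phase, the change from B3LYP-D3(BJ)/def2-SVP to ωB97X-D/def2-TZVP//B3LYP-D3(BJ)/def2-SVP raises the barrier, counted from the separated molecules, by 7.2 kcal/mol.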